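Take the bonds that have to be made and broken in `C[C@:1]1(c2ccccn2)[CH2:2][O:4][C:7]1=O>>C[C:1](c1ccccn1)=[C:7]=O.[CH2:2]=[O:4]`: which are they, and between which labelled atoms? The step drawn here, read from left to right, is a [2+2] cycloreversion of a beta-lactone to a ketene and a carbonyl compound. Start with the left side. You have one molecule there, a beta-lactone with a four-membered ring. In that ring C7 is the carbonyl carbon, bonded to C1 and to the ring oxygen O4, and C2 is a methylene carbon that links C1 to O4. What stands on the right? Two molecules: the ketene `C[C:1](=[C:7]=O)c1ccccn1` and formaldehyde, `[CH2:2]=[O:4]`. Which bonds are gone? C1-C2 breaks, and O4-C7 breaks. Is any pair of atoms newly joined? No: every reacting pair bonded on the right is already bonded on the left. What you do get is a change of bond type. C1-C7 rises to a double bond, which gives the ketene its carbon-carbon double bond. C2-O4 rises to a double bond, the carbonyl group of formaldehyde. And what sits at the reacting atoms? C1 carries a methyl group and a pyridine ring, bound through the carbon next to the ring nitrogen. It is drawn as a stereocentre in the lactone, and in the ketene it is drawn with no stereo mark. C2 carries two hydrogens, and C7 carries the carbonyl oxygen. A single level serves throughout, B3LYP-D3(BJ)/def2-SVP in the gas phase, for geometries and harmonic frequencies too; the class is one in which one molecule becomes two; each reaction energy is the difference between the separate, relaxed molecules of the two sides: what the product side has, less what the reactant side has. A correction of -5.3 kcal/mol leads from this step's reaction energy of 34.1 kcal/mol in electronic energy to 28.8 kcal/mol with zero-point energy. The correction is a change in zero-point energy, the energy that every vibration keeps even at absolute zero: two molecules made from one have fewer vibrations together than the one had. Across all classes, over 8,144 computed steps in which one molecule becomes two (none larger than 24 non-hydrogen atoms), the corrections have their median at -3.8 kcal/mol; -5.0 kcal/mol to -2.4 kcal/mol holds four in five; so a step of no known class is estimated by its electronic reaction energy less 3.8 kcal/mol, with 1.4 kcal/mol as the margin. Among 167 counted steps of this class the median correction is -5.1 kcal/mol; -5.8 kcal/mol to -4.6 kcal/mol holds four in five; this step's own correction lies inside that range. The reaction energy with zero-point energy of a further step of this class is estimated by its electronic reaction energy less 5.1 kcal/mol, the margin being 0.7 kcal/mol, that range's farthest reach from its median; the two margins come from how far the corrections scatter; the error of the level itself is in neither. For this step the count of molecules alone leads to 30.3 kcal/mol, the calculation to 28.8 kcal/mol: a gap of 1.5 kcal/mol, outside the count's margin of 1.4 kcal/mol. With the class's median instead, 34.1 kcal/mol less 5.1 kcal/mol makes 29.0 kcal/mol, 0.2 kcal/mol away from the computed 28.8 kcal/mol, inside the class's margin of 0.7 kcal/mol; the nearer estimate is the class's.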